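`c1ccc(C[N+:6](=[CH2:7])[CH-:1]/[CH:2]=[CH:5]\[CH3:8])cc1`

Bonds to track: H8-C7 and H8-C8, in `c1ccc(C[N+:6](=[CH2:7])[CH-:1]/[CH:2]=[CH:5]\[CH3:8])cc1>>c1ccc(C[N:6]([CH3:7])/[CH:1]=[CH:2]\[CH:5]=[CH2:8])cc1`.

As drawn, from left to right, this step is a [1,6] shift of hydrogen from a methyl group, cis to the dipole on the far carbon of the vinyl group, to the methylene end of a vinyl azomethine ylide, giving an N-methyl-1-aminodiene.

H8-C7 is the new bond on the product side, and H8-C8 is gone from it. The reactant is neutral overall, but its drawing carries two formal charges: plus on N6 and minus on C1. A benzyl group stands on N6 on both sides. In the reactant, C7 is a methylene carbon with two hydrogens, double-bonded to N6. C8 is a methyl carbon with three hydrogens, H8 among them. C5-C2 is drawn as a double bond, cis, with C1 and C8 on the same side of it. The chain from C8 to C7 runs through C5, C2, C1 and N6, which makes six atoms when both ends are counted.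

The product is an uncharged amine with no formal charge on N6 or C1. N6-C7 drops to a single bond, and C7 is a methyl carbon with the former H8 as its third hydrogen. C8 has two hydrogens left and is the terminal carbon of the diene. C8-C5 rises to a double bond, C5-C2 drops to a single bond, and C2-C1 rises to a double bond. That last double bond is drawn cis, with N6 and C5 on the same side of it.

The two reaction energies told here are taken between the reactant and the product, each at its lowest located minimum, as the product side's energy less the reactant side's; the class is one in which one molecule becomes another; a single level serves throughout, B3LYP-D3(BJ)/def2-SVP in the gas phase, for geometries and harmonic frequencies too; free energies are for ideal gases at 298.15 K, each species at 1 atm; the entropy term of a correction is minus that temperature times the change of entropy, so a loss of entropy gives it a plus sign.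

The correction of this step is +1.7 kcal/mol: its reaction energy is -22.7 kcal/mol in electronic energy and -21.0 kcal/mol in free energy.

+0.8 kcal/mol is the entropy term by itself: with the count of molecules unchanged, translation carries over and rotation nearly so; the remaining +0.9 kcal/mol of the correction comes from zero-point energy and thermal enthalpy.

Leaving the class aside and counting all 17,607 computed steps in which one molecule becomes another, none larger than 26 non-hydrogen atoms, the correction has a median of +0.1 kcal/mol, and four in five lie between -1.6 kcal/mol and +3.1 kcal/mol; without a class to go by, the rule by the count of molecules gives the estimate: the electronic reaction energy itself, with a margin of 3.0 kcal/mol.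

Taken by itself, this class has 127 counted steps with a median correction of +1.4 kcal/mol, and +0.3 kcal/mol to +2.5 kcal/mol holds four in five; this step lies inside that range.

On a further step of the class the estimate of the reaction energy in free energy is its electronic reaction energy plus 1.4 kcal/mol, with a margin of 1.1 kcal/mol, the greatest distance from the median inside that range; at least four in five of the counted steps lie within it; such a margin covers the correction alone and says nothing of how accurate either reaction energy is; a class whose margin is over half of its median (1.1 kcal/mol on 1.4 kcal/mol) settles the correction's sign in four cases of five and leaves its size between +0.3 kcal/mol and +2.5 kcal/mol: the sign carries over, the amount does not.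

This step by the count of molecules: -22.7 kcal/mol unchanged, against -21.0 kcal/mol from the calculation, a gap of 1.7 kcal/mol, inside the count's margin of 3.0 kcal/mol.

By the class's rule the estimate is -22.7 kcal/mol plus 1.4 kcal/mol, or -21.3 kcal/mol: a gap of 0.3 kcal/mol to the computed -21.0 kcal/mol, inside that rule's margin of 1.1 kcal/mol; of the two the class's rule lands nearer.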